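`COC(=O)c1ccc[c:5]([O:1]/[C:4](C)=[N:9]/C)c1>>COC(=O)c1ccc[c:5]([N:9](C)[C:4](C)=[O:1])c1`

`C/[N:9]=[C:4](\C)[O:1][c:5]1cccc(C(F)F)c1>>C[N:9]([C:4](C)=[O:1])[c:5]1cccc(C(F)F)c1`

The two reactions drawn here belong to one class: read from left to right, each is a Chapman rearrangement.

The methoxycarbonyl member and the difluoromethyl member start from the same core: a benzene ring with an oxygen, O1, on ring carbon C5. O1 is joined to C4, and C4 carries a methyl group and a double bond to N9, which has a methyl group of its own. Each starting material is an aryl imidate, with the aryl group on oxygen. In each reaction the aryl group passes from oxygen to nitrogen: C5-N9 forms and C5-O1 breaks. O1-C4 rises to a double bond and C4-N9 drops to a single bond.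

The one change is a single ring substituent. The methoxycarbonyl member carries a methoxycarbonyl group, an ester joined to the ring through its carbonyl carbon. The difluoromethyl member carries, at that same ring position, a difluoromethyl group, a carbon with two fluorines and one hydrogen. This position is meta to C5: one ring carbon stands between the substituted carbon and C5. The group therefore sits further off, neither on an atom that gains or loses a bond nor next to one, and it is drawn unchanged on both sides of each reaction. Each product is a tertiary amide: C4 is now a carbonyl carbon that keeps its methyl group, and N9 holds that acetyl unit, its methyl group and the aryl ring through C5.

Electronic energy and the level B3LYP-D3(BJ)/def2-SVP hold for every barrier here; both members' barriers are counted from the reactant at its lowest located minimum; one set of geometries, from the gas phase, serves both media; two barriers that lie 1.0 kcal/mol or less apart count as too close to call.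

The methoxycarbonyl member's barrier stands at 40.0 kcal/mol and the difluoromethyl member's at 39.4 kcal/mol in the gas phase: the two lie 0.6 kcal/mol apart, too close to call.

For the methoxycarbonyl member the barrier in a conductor-like polarizable continuum model of acetonitrile is 37.2 kcal/mol, for the difluoromethyl member it is 35.6 kcal/mol; between the two lies a gap of 1.6 kcal/mol, the difluoromethyl member being the lower.

The change from the gas phase to the conductor-like model of acetonitrile moves the methoxycarbonyl member's barrier by -2.8 kcal/mol and the difluoromethyl member's by -3.8 kcal/mol; taken as the difluoromethyl member's barrier less the methoxycarbonyl member's, the gap is -0.6 kcal/mol in the gas phase and -1.6 kcal/mol in the conductor-like model of acetonitrile, a move of 1.0 kcal/mol.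

With 178 pairs of 132 reactions of this class counted, barriers move by 2.1 kcal/mol in the median, gaps by 0.7 kcal/mol, each taken without its sign; in eight of ten pairs the gap moves by 1.6 kcal/mol at most; 99 of the pairs have a gap that is called in the gas phase: in the conductor-like model of acetonitrile the order is kept in 77 of these, turned round in none and too close to call in 22; the count holds this pair too.

As for a further pair of this class, the estimate of the gap in the conductor-like model of acetonitrile is the gap in the gas phase, to within 1.6 kcal/mol in eight cases of ten; a barrier by itself moves by 2.1 kcal/mol in the median, at least twice as far as a gap (0.7 kcal/mol); the 1.6 kcal/mol comes from the spread of the gaps' moves and holds nothing of the error of the continuum model.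

For this pair the gap's move is 1.0 kcal/mol: within the 1.6 kcal/mol of eight in ten; the order of the two is too close to call in the gas phase and called in the conductor-like model of acetonitrile, with the difluoromethyl member the lower.

How often such an estimate holds was counted on some computed cases of the class; for further cases it may hold less often.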